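The question is which bonds are made and which are given up in the step `C=CC[N+:9](=[CH2:3])[O-:2].CNC(=O)[CH:5]=[CH2:4]>>C=CC[N:9]1[CH2:3][CH2:4][C@H:5](C(=O)NC)[O:2]1`, and how high its barrier stands. C3-C4 and O2-C5 are the new bonds that form. C3-N9 drops to a single bond, C4-C5 drops to a single bond, and no bond breaks outright. N9-O2 is drawn as a single bond on both sides of the arrow.

Now the partners. `C=CC[N+:9](=[CH2:3])[O-:2]` is a nitrone: N9 carries a formal positive charge, O2 carries a formal negative charge, and C3 is a methylene end joined to N9 by a double bond. The third substituent on N9 is an allyl group. Its terminal alkene bears no label and reappears unchanged in the product. `[CH2:4]=[CH:5]C(=O)NC` is an acrylamide whose nitrogen bears a methyl group: C4 is the methylene end of its alkene, and C5 is the alkene carbon that bears the amide group.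

Reading the labels across the arrow, the nitrone offers its two ends, C3 and O2, to the two alkene carbons. C3 joins C4, and O2 joins C5, so the amide group ends up on the ring carbon bonded to oxygen. The product `C=CC[N:9]1[CH2:3][CH2:4][C@H:5](C(=O)NC)[O:2]1` is an isoxazolidine, a five-membered ring running N9, C3, C4, C5, O2 and back to N9. As drawn, it has no formal charges, C5 is a stereocentre, and the allyl group stays on N9. The saddle point of this step is endo, with the amide carbonyl group s-cis to the reacting C4-C5 double bond, and there the reacting atoms form a ring of five atoms.

No structure was relaxed in a solvent: each number there rests on single points at the gas-phase geometries and is set against the gas phase; energies are electronic, at B3LYP-D3(BJ)/def2-SVP, the barrier counted from the complex of the two partners; 0.5 kcal/mol or less counts as about the same. The calculation finds for this step a barrier of 11.2 kcal/mol in the gas phase. For acetonitrile, the conductor-like model lowers the barrier by 0.2 kcal/mol; SMD lowers it by 0.7 kcal/mol: the first counts as about the same as in the gas phase. For toluene, the conductor-like model lowers the barrier by 0.1 kcal/mol; SMD lowers it by 0.6 kcal/mol: the first counts as about the same as in the gas phase. Acetonitrile and toluene leave the barrier about where the other does, 0.1 kcal/mol apart, both in the conductor-like model. Charges are IAO charges. The labelled atoms are C3, N9 and O2 of the nitrone and C4 and C5 of the acrylamide's alkene: C3-C4 and O2-C5 form there, C3-N9 and C4-C5 drop to single bonds, and N9-O2 is drawn single on both sides. The labelled atoms bear 0.27 e less charge, whatever its sign, at the transition state than at the reactant end of the path. In every 100 steps computed alike whose labelled atoms bear over 0.10 e less charge, signs aside, at the transition state, acetonitrile in the conductor-like model lowers the barrier in 31, raises it in 33 and leaves it about the same in 36: this step belongs to the 36 with about the same barrier; in SMD acetonitrile lowers this step's barrier.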